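The ring in which the bonds change has five atoms, and the drawn reaction names them: `COC(=O)[C:6](C#N)=[N+:8]=[N-:3].COC[N:4]=[CH2:5]>>COC[N:4]1[N:3]=[N:8][C@@:6](C#N)(C(=O)OC)[CH2:5]1`. Check it atom by atom. C6, N8 and N3 come from the diazo compound `COC(=O)C(C#N)=[N+]=[N-]`; N4 and C5 come from the imine `C=NCOC`.

The step drawn here, read from left to right, is a 1,3-dipolar cycloaddition of a diazo compound to an imine.

What stands in the drawing can be read by anyone. C6 carries the cyano group and the ester group, and a double bond joins it to N8. N8 stands between C6 and N3, with N3 at the end of the chain. N4 carries the methoxymethyl group, and a double bond joins it to C5, a methylene carbon. On the right of the arrow the ring runs C6, N8, N3, N4, C5 and back to C6. Two bonds form: C6-C5 and N3-N4. C6-N8 drops to a single bond. C5-N4 drops to a single bond. N8-N3 is drawn double on both sides of the arrow.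

So much for the drawing. A sceptic wants the terms of every number stated. As for the energies, here the level is B3LYP-D3(BJ)/def2-SVP in the gas phase, energies are told in electronic energy and a barrier is measured from the complex of the two partners, save where something else is named. For the bonds, the charges are IAO charges and the bond orders are of Wiberg's kind, in the IAO basis.

Two pairs of atoms deserve watching: C6 with C5, and N3 with N4. Where does the transition state lie on the way? 39% of the stretch of the path in which the bonds change lies before the transition state. And what separates C6 from C5, and N3 from N4, at that place? The point at 39% of the stretch of the path in which the bonds change has an electronic energy at B3LYP-D3(BJ)/def2-SVP in the gas phase of 27.8 kcal/mol above the complex of the two partners, with 2.03 Å for C6-C5 (bond order 0.46), 2.05 Å for N3-N4 (0.40).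

How high is the barrier, then? The climb comes out as a barrier of 27.8 kcal/mol above the complex of the two partners, in electronic energy at B3LYP-D3(BJ)/def2-SVP in the gas phase. Beside it stands a barrier of 29.3 kcal/mol above the complex of the two partners, in electronic energy at ωB97M-V/def2-TZVP//B3LYP-D3(BJ)/def2-SVP in the gas phase.

How far have C6-C5 and N3-N4 come in bond order at the transition state? The two forming bonds have made 41% of their change in bond order at the transition state, on average: by that measure (under 40% early, over 60% late) it is central; where it lies on the way, in per cent of the stretch, is another measure. Along the path the bonds change in one stage.

Then what separates the same two pairs of atoms, C6 from C5 and N3 from N4, at a point beyond the transition state? The point at 75% of the stretch of the path in which the bonds change has an electronic energy at B3LYP-D3(BJ)/def2-SVP in the gas phase of 7.8 kcal/mol above the complex of the two partners, with 1.59 Å for C6-C5 (bond order 0.92), 1.64 Å for N3-N4 (0.87). At 75% of that stretch the path is not yet at its end: the energy there lies 17.9 kcal/mol above the minimum at the product end of the path. The calculation gives a reaction energy that comes to -10.1 kcal/mol between the minima at the two ends of the path, in electronic energy at B3LYP-D3(BJ)/def2-SVP in the gas phase.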